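Student: How close can one come to the boat transition state of this rearrangement from the drawings alone, and where does such an estimate drift off?

Let us begin with what the forecaster had in hand. It saw the reactant `C1CCC(/[CH:4]=[CH:1]\[O:3][CH2:2][CH:5]=[CH2:9])C1` and the product `C1CCC([C@H:4]([CH2:9][CH:5]=[CH2:2])[CH:1]=[O:3])C1`, the list of bonds that change, the method and the medium. It saw no energy, no distance and no bond order. From the drawings anyone can read the following. An oxygen atom, O3, links a vinyl unit, C4 and C1, to an allyl unit, C2, C5 and C9. A cyclopentyl ring of five carbons hangs on C4. In the product C4 is joined to C9, O3 is part of an aldehyde group, and the cyclopentyl ring stands on the new stereocentre. So C4-C9 forms and O3-C2 breaks. The reacting atoms make a ring of six atoms at the saddle point, and the shape asked about is the boat.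

Now the reasoning. The forecaster pictured a cyclic array in which both changing bonds would be long. It reasoned that the carbon-oxygen bond would be only partly stretched, while the carbon-carbon bond would be only starting to close, so that the forming distance should be the longer of the two. For the height of the barrier, the forecaster argued that the boat should cost extra through eclipsing along the new bond and through a flagpole contact between the oxygen side and the allyl unit. It thought that the cyclopentyl group on C4 would be pushed toward the allyl end and would add something further. On the position of the saddle point, the forecaster reasoned that trading an enol ether double bond for a carbonyl group should release energy and should pull the saddle point toward the reactant side. It judged that the two bond changes would differ only a little in their progress, so it guessed a central transition state.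

With that laid out, we can go through the computed structure one bond at a time. Take the new carbon-carbon bond, which in the optimised saddle point appears as C4-C9 measuring 2.51 Å at the transition state. For this distance, the forecast of 2.25 Å for C4-C9 was 0.26 Å too short. For scale, the finished bond has C4-C9 measuring 1.54 Å at the product end of the path.

Then the ether bond. It starts with O3-C2 measuring 1.42 Å at the reactant end of the path, and the saddle point has O3-C2 measuring 2.03 Å at the transition state. The forecast of 1.95 Å for O3-C2 was 0.08 Å too short, which counts as a hit.

Lengths alone do not tell how much bonding is left or already there, and for that we turn to bond orders. A word on definitions: the charges are IAO charges and the bond orders are of Wiberg's kind, in the IAO basis, at B3LYP-D3(BJ)/def2-SVP. By this count C4-C9 stands at 27% of its change in bond order at the transition state, whereas O3-C2 stands at 63% of its change in bond order. The two bond changes thus differ more in their progress than the forecaster had guessed. As to the sequence, along the path C4-C9 lags behind O3-C2. The calculation also reports a synchronicity of 0.60 at the transition state. Averaged over the pair, the two forming and breaking bonds have made 45% of their change in bond order on average at the transition state. On where the saddle point lies along the way, the blind forecast that the transition state would be central holds: the saddle point is central.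

That leaves the energy, and here a convention is needed: energies are given in electronic energy at ωB97M-V/def2-TZVP//B3LYP-D3(BJ)/def2-SVP in the gas phase, unless something else is named, and a barrier is counted from the reactant at its lowest located minimum. The product side comes with a reaction energy in electronic energy between the separate, relaxed molecules of the two sides at ωB97M-V/def2-TZVP//B3LYP-D3(BJ)/def2-SVP in the gas phase that comes to -18.7 kcal/mol. The climb to the boat saddle point is a barrier in electronic energy above the reactant at its lowest located minimum at ωB97M-V/def2-TZVP//B3LYP-D3(BJ)/def2-SVP in the gas phase that comes to 36.7 kcal/mol. Set against that number, the blind forecast of 32.0 kcal/mol for the barrier in electronic energy above the reactant at its lowest located minimum at ωB97M-V/def2-TZVP//B3LYP-D3(BJ)/def2-SVP in the gas phase was 4.7 kcal/mol too low.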